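`CC(C)O[CH:1]=[CH2:6].C[C:9](=[O:8])[O:5][OH:10]`

Three bonds have to be made here, C6-O10, C1-O10 and H10-O8, and two have to be broken, O10-H10 and O10-O5. The alkene partner is the vinyl ether `[CH2:6]=[CH:1]OC(C)C`, with the isopropoxy group on C1 and a plain methylene end at C6. The oxidant is the peracid `C[C:9](=[O:8])[O:5][OH:10]`, whose outer oxygen O10 carries H10 and hangs on O5. In the labelled picture, `CC(C)O[CH:1]=[CH2:6].C[C:9](=[O:8])[O:5][OH:10]>>CC(C)O[C@H:1]1[CH2:6][O:10]1.C[C:9]([OH:8])=[O:5]`, O10 ends up bridging C1 and C6 in the three-membered ring of the epoxide `CC(C)O[C@H:1]1[CH2:6][O:10]1`. H10 ends up on O8, the oxygen that was drawn as the carbonyl oxygen of the peracid. What leaves is acetic acid, `CC(=O)O`.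

As somebody who plans oxidations and reads computed numbers second-hand, I want to know two things. How high is the hill between these two molecules and the epoxide? And how does that height depend on the level named beside it?

A word on conventions before any energy: energies are given in electronic energy at B3LYP-D3(BJ)/def2-SVP in the gas phase, unless something else is named, and a barrier is counted from the separated molecules. The saddle point and the minima on both sides were optimised at that level, and every other level is a single point on those same structures. At the geometry's own level the calculation finds a barrier in electronic energy above the separated molecules at B3LYP-D3(BJ)/def2-SVP in the gas phase that comes to 9.2 kcal/mol. The oxygen transfer as a whole has a reaction energy in electronic energy between the separate, relaxed molecules of the two sides at B3LYP-D3(BJ)/def2-SVP in the gas phase that comes to -48.1 kcal/mol.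

Now the other levels, starting with the same method and another basis set. Here the result is a barrier in electronic energy above the separated molecules at B3LYP-D3(BJ)/def2-TZVP//B3LYP-D3(BJ)/def2-SVP in the gas phase that comes to 10.1 kcal/mol. Against the home level, going from B3LYP-D3(BJ)/def2-SVP to B3LYP-D3(BJ)/def2-TZVP//B3LYP-D3(BJ)/def2-SVP, in electronic energy in the gas phase, moves the barrier, counted from the separated molecules, by 0.9 kcal/mol, which counts as about the same.

Next come the three levels of the second family, one basis set at a time. Its first entry is a barrier in electronic energy above the separated molecules at M06-2X/6-31G(d)//B3LYP-D3(BJ)/def2-SVP in the gas phase that comes to 22.8 kcal/mol. In terms of the shift, going from B3LYP-D3(BJ)/def2-SVP to M06-2X/6-31G(d)//B3LYP-D3(BJ)/def2-SVP, in electronic energy in the gas phase, raises the barrier, counted from the separated molecules, by 13.6 kcal/mol. Its second entry is a barrier in electronic energy above the separated molecules at M06-2X/6-311+G(d,p)//B3LYP-D3(BJ)/def2-SVP in the gas phase that comes to 22.2 kcal/mol, and going from B3LYP-D3(BJ)/def2-SVP to M06-2X/6-311+G(d,p)//B3LYP-D3(BJ)/def2-SVP, in electronic energy in the gas phase, raises the barrier, counted from the separated molecules, by 13.0 kcal/mol. For the third of them, going from B3LYP-D3(BJ)/def2-SVP to M06-2X/def2-TZVP//B3LYP-D3(BJ)/def2-SVP, in electronic energy in the gas phase, raises the barrier, counted from the separated molecules, by 15.7 kcal/mol. The reaction energy there is a reaction energy in electronic energy between the separate, relaxed molecules of the two sides at M06-2X/def2-TZVP//B3LYP-D3(BJ)/def2-SVP in the gas phase that comes to -53.1 kcal/mol.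

One level remains. For it, going from B3LYP-D3(BJ)/def2-SVP to ωB97X-D/def2-TZVP//B3LYP-D3(BJ)/def2-SVP, in electronic energy in the gas phase, raises the barrier, counted from the separated molecules, by 11.4 kcal/mol. For the epoxidation as a whole this level has a reaction energy in electronic energy between the separate, relaxed molecules of the two sides at ωB97X-D/def2-TZVP//B3LYP-D3(BJ)/def2-SVP in the gas phase that comes to -50.8 kcal/mol.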